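In `C[c:7]1[cH:4][c:6](C)[nH][c:5]1N>>C[C:7]1=[CH:4][C:6]2(C)N[C:5]12N` the bond to be made is C5-C6, and the bonds to be reordered are C5-C7, C7-C4 and C6-C4. This step is classed by the bonds that change in it: a carbon-carbon bond forms, an aromatic carbon-carbon bond becomes a double bond, two aromatic carbon-carbon bonds become single bonds and two aromatic carbon-nitrogen bonds become single bonds; the other members are steps that start from one molecule, taken from two public data sets and computed anew, that share this pattern. In the steps of one class the same bonds change and the same ones share an atom; the members have at most 9 non-hydrogen atoms. The reactant is a pyrrole with three substituents on carbon. Its five-membered ring runs from C5 through C7, C4 and C6 to the ring nitrogen, which bears a hydrogen and closes back onto C5. C5 carries the amino group, C7 and C6 a methyl group each, and C4 a hydrogen. C5 and C6 are the two carbons bonded to the ring nitrogen. C5-C6 forms between them, C5-C7 and C6-C4 each drop to a single bond, and C7-C4 rises to a double bond. The product has two rings that share the new bond: a three-membered ring of C5, C6 and the nitrogen, and a four-membered ring of C5, C6, C4 and C7. C5 now bears the amino group, the ring nitrogen, C6 and C7 by single bonds; C6 bears its methyl group, the nitrogen, C5 and C4; the double bond between C7 and C4 carries the methyl group on C7 and the hydrogen on C4. Barriers from the minimum at the reactant end of the path, in electronic energy, in the gas phase, on geometries optimised at B3LYP-D3(BJ)/def2-SVP. This step's barrier reads 97.0 kcal/mol at B3LYP-D3(BJ)/def2-SVP and 96.0 kcal/mol at ωB97M-V/def2-TZVP, a move by -1.0 kcal/mol. Over 60 steps of the class, computed alike, that change has a median of -2.7 kcal/mol; its middle eight tenths run from -3.5 kcal/mol to -1.8 kcal/mol: this step lies over the upper end of that span. What carries over to a next step computed alike is the barrier at B3LYP-D3(BJ)/def2-SVP plus the class's median, with an allowance of 0.9 kcal/mol, as an estimate of the barrier at ωB97M-V/def2-TZVP: eight of ten or more of the counted steps lay inside. With nothing added this step's barriers at B3LYP-D3(BJ)/def2-SVP and at ωB97M-V/def2-TZVP lie 1.0 kcal/mol apart; once the median is added the distance is 1.7 kcal/mol (the sum: 94.3 kcal/mol): outside the allowance; here the barrier at B3LYP-D3(BJ)/def2-SVP taken as it is lies nearer than the sum. This step is itself among the 60 steps counted.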